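The one bond to make in `FC(F)(F)c1cccc([C:9](=[O:2])[N-:4][N+:1]#[C:5]c2ccccc2)c1>>FC(F)(F)c1cccc(-[c:9]2[o:2][c:5](-c3ccccc3)[n:1][n:4]2)c1` is C5-O2, and no bond breaks outright. The starting material is a single molecule, neutral overall, with separated formal charges: N1 carries the plus and N4 the minus. N1 is triply bonded to C5, and C5 has just two neighbours, N1 and a plain phenyl ring. On the other side of N1 stands N4, which is bonded to the carbonyl carbon C9. The carbonyl oxygen is O2. C9 also carries a second benzene ring, and that ring has a trifluoromethyl group meta to C9. O2 and C5 are linked through a chain of C9, N4 and N1, and the molecule closes on itself with no second reagent. O2 attacks C5, and C5-O2 forms. In the same step C5-N1 drops to a double bond, C9-O2 drops to a single bond and N4-C9 rises to a double bond. The formal charges on N1 and N4 are gone. The product has a new five-membered ring holding one oxygen and two nitrogens. C5 now bears O2 alongside N1 and its phenyl ring, and O2 is bonded to both C5 and C9.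

We have computed 36 reactions of this reaction's class ourselves and counted them into a card (the numbers of one class's reactions, counted together); as drawn, each of them is a ring closure of an N-acyl nitrile imine to a 1,3,4-oxadiazole; they all start from a nitrile imine with a carbon-bound group on the nitrile carbon and an acyl, methoxycarbonyl, dimethylcarbamoyl or (methylthio)carbonyl group on the end nitrogen. Energies are electronic energies at ωB97M-V/def2-TZVP//B3LYP-D3(BJ)/def2-SVP in the gas phase; a barrier counts from the minimum at the reactant end of the path. The card's median barrier is 5.1 kcal/mol, and eight of ten of its barriers lie between 4.8 kcal/mol and 5.7 kcal/mol. The card's test on itself: each member is left out in turn and given the median of the others; the mean absolute error is 0.4 kcal/mol, and 100% of the estimates lie within two kcal/mol. For this reaction the estimate, the median of the other members, is 5.1 kcal/mol. For this reaction the calculation gives a barrier of 5.2 kcal/mol. Among the card's barriers this one lies inside the span that holds eight of ten. The estimate is 0.1 kcal/mol too low; this miss is smaller than the card's mean error, 0.4 kcal/mol. At the saddle point, the card has C5-O2 between 2.28 Å and 2.31 Å in eight of ten reactions and estimates 2.30 Å; calculated: 2.30 Å.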